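Chlorine sits on one reacting carbon and a chlorinated phenyl ring on another in `O=[C:3]=[CH:8]Cl.Clc1ccccc1[CH:6]=[O:4]>>O=[C:3]1[C@H:8](Cl)[C@@H:6](c2ccccc2Cl)[O:4]1`. The step drawn here, read from left to right, is a [2+2] cycloaddition of a ketene with a carbonyl compound to a beta-lactone. On the left stands the ketene `O=[C:3]=[CH:8]Cl`: C3 carries a double bond to an oxygen atom and a double bond to C8, and C8 carries a hydrogen atom and a chlorine atom. Beside it stands the aldehyde `[O:4]=[CH:6]c1ccccc1Cl`: C6 carries a hydrogen atom, a double bond to O4 and a phenyl ring, and that ring has a chlorine atom on the carbon adjacent to the one bonded to C6. On the right stands the beta-lactone `O=[C:3]1[O:4][C@H:6](c2ccccc2Cl)[C@H:8]1Cl`, a four-membered ring of C3, C8, C6 and O4. Two bonds are new there: C8-C6 forms between the chlorine-bearing carbon of the ketene and the aldehyde carbon, and C3-O4 forms between the carbonyl carbon of the ketene and the aldehyde oxygen. C8-C3 drops to a single bond. C6-O4 drops to a single bond. In the product, C3 is the carbonyl carbon of the ring, and C8 and C6 are stereocentres, each drawn with a defined configuration. A reaction energy is the difference between the separate, relaxed molecules of the two sides; one set of geometries, optimised at B3LYP-D3(BJ)/def2-SVP, serves both levels; all energies are electronic energies in the gas phase. This step's reaction energy reads -35.4 kcal/mol at M06-2X/def2-TZVP and -37.1 kcal/mol at ωB97M-V/def2-TZVP, a shift of -1.7 kcal/mol. For this class (383 counted steps), the shift has a median of -1.7 kcal/mol, eight of ten from -2.2 kcal/mol to -1.2 kcal/mol; among those counted, this step lies inside that span. For a further step in this class, the reaction energy at ωB97M-V/def2-TZVP is estimated as the one at M06-2X/def2-TZVP less 1.7 kcal/mol, allowing 0.5 kcal/mol, that span's farthest reach from its median; what the margin covers is the shift's spread among the counted steps, not the error of either level. Worked on this step, -35.4 kcal/mol less 1.7 kcal/mol makes -37.1 kcal/mol: the value at ωB97M-V/def2-TZVP, to the tenth.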